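`CO[C:3](C)=[C:4]=O.C1CC1[CH:7]=[O:9]>>CO[C@@:3]1(C)[C:4](=O)[O:9][C@@H:7]1C1CC1`

`CO[C:3](C)=[C:4]=O.C[CH:7]=[O:9]>>CO[C@@:3]1(C)[C:4](=O)[O:9][C@@H:7]1C`

One class holds both reactions shown: taken from left to right as drawn, either one is a [2+2] cycloaddition of a ketene with a carbonyl compound to a beta-lactone.

Both members start from the same ketene on the left-hand side: C3 carries a methoxy group and a methyl group and is doubly bonded to C4, which in turn is doubly bonded to an oxygen atom. Beside the ketene stands an aldehyde, with a double bond between C7 and O9 and one hydrogen atom on C7. The right-hand side of each member is a single molecule, the beta-lactone. It has two bonds that the left-hand side lacks: C3-C7 forms, and C4-O9 forms. Of the double bonds on the left-hand side, two are gone: C3-C4 drops to a single bond, and C7-O9 drops to a single bond. The new bonds join C3, C4, O9 and C7 into one ring. Each product molecule thus contains a four-membered ring. The one group changed is the substituent on C7: a cyclopropyl group in the cyclopropyl member, a methyl group in the methyl member. On the left-hand side this group is bonded to the aldehyde carbon C7, and on the right-hand side to the ring atom C7. On both sides it therefore sits directly on an atom whose bonds change.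

The structures of reactants and products were optimised once, at B3LYP-D3(BJ)/def2-SVP, and both levels use them; the reaction energies compared are electronic ones, for the gas phase; both reaction energies are defined alike: the difference between the separate, relaxed molecules of the two sides, with the left-hand side subtracted; which member has the lower, that is the more negative, reaction energy is said only for differences above 1.0 kcal/mol. At B3LYP-D3(BJ)/def2-SVP, -38.6 kcal/mol is computed as the reaction energy of the cyclopropyl member, -41.8 kcal/mol as that of the methyl member; the difference comes to 3.2 kcal/mol, and the lower value belongs to the methyl member. Taken at ωB97M-V/def2-TZVP, the reaction energy is -40.8 kcal/mol in the cyclopropyl member's case and -43.3 kcal/mol in the methyl member's, so that the methyl member lies 2.5 kcal/mol lower. The difference, the methyl member's reaction energy less the cyclopropyl member's, is itself a reaction energy: that of a formal exchange, the methyl member's reaction run forwards and the cyclopropyl member's run backwards. Between B3LYP-D3(BJ)/def2-SVP and ωB97M-V/def2-TZVP the shifts in reaction energy are -2.2 kcal/mol for the cyclopropyl member, -1.5 kcal/mol for the methyl member; that takes the difference from -3.2 kcal/mol to -2.5 kcal/mol: a change of 0.7 kcal/mol. For 461 counted pairs from 357 reactions of the class, the median shift of a reaction energy is 0.8 kcal/mol in size, the median change of a difference 0.4 kcal/mol; eight in ten differences change by 0.9 kcal/mol or less; a lower member is named at B3LYP-D3(BJ)/def2-SVP in 393 pairs; at ωB97M-V/def2-TZVP that member stays lower in 382, gives way in none, and the call is too close in 11; the pairs counted for the class include this pair. On a further pair from this class, take the difference as it stands at B3LYP-D3(BJ)/def2-SVP and use that value at ωB97M-V/def2-TZVP: eight pairs out of ten stay within 0.9 kcal/mol; of the 393 ranked pairs the ranking survives in 382; single reaction energies are shifted at least twice as much, 0.8 kcal/mol against 0.4 kcal/mol in the median; what is measured is the change of level, not the error of either level. For this pair the rule is off by 0.7 kcal/mol, a miss within the 0.9 kcal/mol that covers eight pairs in ten; the ranking is the same both times: the methyl member lies lower at B3LYP-D3(BJ)/def2-SVP and at ωB97M-V/def2-TZVP.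

How often such an estimate holds was counted on some computed cases of the class; for further cases it may hold less often.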